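`c1(c(NC(c2ncnc(c2)N(C2CCCCC2)CC2CC2)=O)ccc([c:8]1)OC[CH:3]=[CH2:6])C`

A: In the reactant the aryl carbon C8 carries the open valence, and its two ring neighbours bear a methyl group and the oxygen of the allyl ether: `c1(c(NC(c2ncnc(c2)N(C2CCCCC2)CC2CC2)=O)ccc([c:8]1)OC[CH:3]=[CH2:6])C>>n1cnc(cc1C(Nc1ccc2OC[C@H:3]([c:8]2c1C)[CH2:6])=O)N(C1CCCCC1)CC1CC1`.

B: What hangs on that oxygen?

A: A methylene group, then the alkene carbon C3, then the terminal methylene carbon C6.

B: Which bonds have to change?

A: C3-C8 forms, and C6-C3 falls to a single bond. In the product, C3 is a ring atom and is drawn as a stereocentre, while the unpaired electron sits on C6, outside the ring.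

As drawn, the step is a closure of a five-membered ring by an aryl radical at an allyl group.

B: Two questions, then. How close are C3 and C8 at the transition state, and how long is C6-C3 there?

A: The transition state has C3-C8 at 2.33 Å at the saddle, alongside a C6-C3 distance of 1.34 Å at the saddle point.

B: Set the second distance beside the two drawn structures. What is C6-C3 in each?

A: The optimised reactant has C6-C3 of length 1.32 Å at the start of the path, and the product has C6-C3 of length 1.48 Å at the product end of the path.

B: And the new ring bond in the product?

A: The product structure shows C3-C8 of length 1.53 Å at the path's end.

B: How large is the barrier?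

A: For the energies, the measure is gas-phase free energy (298 K, 1 atm, low modes after Grimme), from the path's first minimum. Both geometries and energies were produced by a neural network potential named OrbMol v2. For this ring closure the calculation returns a barrier that comes to 2.7 kcal/mol. The barrier rests on one starting conformer.

B: And where does the step finish in energy?

A: This step has a reaction energy that comes to -32.8 kcal/mol from start to end of the path. The potential was trained to match ωB97M-V in def2-TZVPD.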